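What happens, bond by bond, when this pyridine meets this dioxirane?

Let us go slowly and begin with the drawing. The first molecule, `Fc1ccc(-c2cc[n:9]cc2)cc1`, has its ring nitrogen N9 flanked by two ring carbons that carry only hydrogen. The ring carbon opposite N9 carries a phenyl ring with fluorine at its para position. The second molecule, `[CH2:8]1[O:3][O:5]1`, is a ring of three atoms. O3 and O5 are bonded to each other, and each is bonded to the methylene carbon C8.

The whole step as drawn is `Fc1ccc(-c2cc[n:9]cc2)cc1.[CH2:8]1[O:3][O:5]1>>Fc1ccc(-c2cc[n+:9]([O-:3])cc2)cc1.[CH2:8]=[O:5]`. The step drawn here, read from left to right, is an oxidation of a pyridine at nitrogen to its N-oxide by a dioxirane. Comparing the two sides, N9-O3 forms, O3-O5 breaks, O3-C8 breaks and O5-C8 rises to a double bond.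

Before any numbers, here is how a forecaster reasoned from the structures alone. The forecaster reasoned that dioxirane was a very reactive oxidant, and it thought that the barrier should pay mainly for beginning to stretch O3-O5. The forecaster argued that O3-C8 was the stronger bond, and it expected that bond to release only once O3 had largely passed to N9. It reasoned that N9-O3 should form ahead of the O3-C8 rupture. The forecaster expected a strongly exothermic step, and it concluded that the transition state should be early. It expected the delayed O3-C8 rupture to give the path two stages.

Now we turn to the calculation. Here the level is B3LYP-D3(BJ)/def2-SVP in the gas phase, energies are told in electronic energy and a barrier is measured from the complex of the two partners, save where something else is named. Bond orders are Wiberg bond orders in the IAO basis and charges are IAO charges.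

Look at the three bonds around O3: once 23% of the stretch of the path in which the bonds change lies behind, the electronic energy at B3LYP-D3(BJ)/def2-SVP in the gas phase has come to 13.0 kcal/mol above the complex of the two partners; N9-O3 measures 2.00 Å (bond order 0.25), O3-O5 measures 1.73 Å (0.70), O3-C8 measures 1.38 Å (0.94).

Where does the transition state lie? The transition state lies at 45% of the stretch of the path in which the bonds change. The blind forecast that the transition state would be early holds: the three forming and breaking bonds have made 37% of their change in bond order at the transition state, on average: by that measure (under 40% early, over 60% late) it is early; where it lies on the way, in per cent of the stretch, is another measure.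

How high is that saddle point? The calculation arrives at a barrier that comes to 25.2 kcal/mol in electronic energy above the complex of the two partners at ωB97M-V/def2-TZVP//B3LYP-D3(BJ)/def2-SVP in the gas phase. The path itself has a barrier that comes to 16.4 kcal/mol in electronic energy above the complex of the two partners at B3LYP-D3(BJ)/def2-SVP in the gas phase. The blind forecast of 13.0 kcal/mol for the barrier in electronic energy above the complex of the two partners at B3LYP-D3(BJ)/def2-SVP in the gas phase came out 3.4 kcal/mol too low.

Do the bonds change together or one after the other? Along the path O3-C8 lags behind O3-O5. O3-O5 has made half of its change by 40% of the stretch of the path in which the bonds change, and O3-C8 has made half of its change by 69% of that stretch. For N9-O3 and O3-C8, the blind forecast that N9-O3 would change before O3-C8 along the path has the numbers leaning its way: the bond orders put N9-O3 ahead, though not by enough on every measure for a firm call.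

Then look again at those three bonds around O3: once 77% of the stretch of the path in which the bonds change lies behind, the electronic energy at B3LYP-D3(BJ)/def2-SVP in the gas phase has come to 7.4 kcal/mol below the complex of the two partners; N9-O3 measures 1.40 Å (bond order 1.07), O3-O5 measures 2.27 Å (0.10), O3-C8 measures 1.73 Å (0.40).

From the point at 77% of that stretch the energy has 29.5 kcal/mol yet to fall to the minimum at the product end of the path. The step has a reaction energy that comes to -36.9 kcal/mol in electronic energy between the minima at the two ends of the path at B3LYP-D3(BJ)/def2-SVP in the gas phase.

Does the path run in one stage or in two? The blind forecast that the path would run in two stages does not hold: along the path the bonds change in one stage. This step's reaction energy is better taken from ωB97M-V/def2-TZVP, which on the same geometries gives -29.8 kcal/mol.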